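In `CC(=O)[N-:3][N+:4](C)=[CH2:7].OC[C:6]#[CH:5]>>CC(=O)[N:3]1[N:4](C)[CH2:7][C:6](CO)=[CH:5]1`, an acetyl group sits on N3, a methyl group on N4 and a hydroxymethyl group on C6, while C5 bears one hydrogen and C7 two. The step drawn here, read from left to right, is a 1,3-dipolar cycloaddition of an azomethine imine to an alkyne.

The azomethine imine `CC(=O)[N-:3][N+:4](C)=[CH2:7]` is an open chain of three reacting atoms: N3, N4 and C7. N3 carries a formal negative charge and is bonded to the carbonyl carbon of the acetyl group. N4 carries a formal positive charge and is joined to N3 by a single bond and to C7 by a double bond. C7 is a methylene end of the chain. The alkyne `OC[C:6]#[CH:5]` is terminal: C5 is triply bonded to C6, and the hydroxymethyl group on C6 is a methylene carbon that bears a hydroxyl group. Two bonds form in this step, and each joins one end of the chain to one alkyne carbon. C7-C6 forms as a new carbon-carbon bond, linking the methylene end to the substituted alkyne carbon. N3-C5 forms as a new carbon-nitrogen bond, linking the acylated nitrogen to the terminal alkyne carbon. C7-N4 drops to a single bond. C6-C5 drops to a double bond. The product `CC(=O)[N:3]1[N:4](C)[CH2:7][C:6](CO)=[CH:5]1` is neutral, and what is new in it is a five-membered ring of N3, N4, C7, C6 and C5, with the hydroxymethyl group on the alkene carbon C6 and a hydrogen on the alkene carbon C5.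

Gas phase, electronic energies, barriers from the separated molecules; the geometries come from B3LYP-D3(BJ)/def2-SVP. At B3LYP-D3(BJ)/def2-SVP this step's barrier is 7.0 kcal/mol, at B3LYP-D3(BJ)/def2-TZVP 10.4 kcal/mol: a move by +3.4 kcal/mol. Of its class 53 steps are computed alike: for them that move has a median of +3.3 kcal/mol, and eight of ten lie between +2.9 kcal/mol and +4.3 kcal/mol: this step lies inside that span. What to allow for on a next step of this class computed alike: 1.0 kcal/mol around the barrier at B3LYP-D3(BJ)/def2-SVP with the class's median added, as in eight of ten or more of these steps. Held against this step: the sum, 10.3 kcal/mol, lies 0.1 kcal/mol from the barrier at B3LYP-D3(BJ)/def2-TZVP, 10.4 kcal/mol: inside the allowance.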